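`C[C:10]1=[C:4](c2ccccc2)[C@:9]2(Cl)[C:6](=O)[O:8][C@H:7]1[CH:3]=[CH:5]2>>O=[C:6]=[O:8].C[c:10]1[cH:7][cH:3][cH:5][c:9](Cl)[c:4]1-c1ccccc1`

`CS[C:4]1=[C:10](C)[C@H:7]2[O:8][C:6](=O)[C@:9]1(Cl)[CH:5]=[CH:3]2>>O=[C:6]=[O:8].CS[c:4]1[c:9](Cl)[cH:5][cH:3][cH:7][c:10]1C`

As drawn, from left to right, either reaction is a retro-Diels-Alder loss of carbon dioxide from the bicyclic adduct of a 2-pyrone and an alkyne.

One group differs between the two structures, the one on C4: a phenyl group in the phenyl member, bonded through a ring carbon, and a methylthio group in the methylthio member, bonded through sulfur. The rest of the drawing is shared, and the labels mean the same atoms in both members.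

Each reactant is a bridged bicyclic lactone with bridgehead carbons C9 and C7. C9 bears chlorine, C7 bears hydrogen. Three bridges link them: C4 and C10, joined by a drawn double bond, with a methyl group on C10; C5 and C3, also joined by a drawn double bond; and the lactone unit, with carbonyl carbon C6 on C9 and ring oxygen O8 on C7. Any two of the three bridges make up a six-membered ring.

As drawn, C9-C6 and C7-O8 break, and no bond forms between atoms that were apart. C4 is an end of neither breaking bond. It sits next to C9, and it reaches C7 through C10, which puts the changed group on an atom directly beside a carbon that loses a bond.

The products are carbon dioxide, built from C6, O8 and the carbonyl oxygen, and a benzene ring made of C4, C10, C7, C3, C5 and C9, with the changed group on C4 between chlorine on C9 and methyl on C10.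

For either member a barrier is the height above the reactant at its lowest located minimum; no structure is optimised anew for either level: the geometries are those of B3LYP-D3(BJ)/def2-SVP; a gap is called only where it is larger than 1.0 kcal/mol; the kind of energy and the medium stay the same throughout: electronic energy, in the gas phase.

At B3LYP-D3(BJ)/def2-SVP, the phenyl member has a barrier of 14.1 kcal/mol and the methylthio member one of 15.3 kcal/mol; between the two lies a gap of 1.2 kcal/mol, the phenyl member being the lower.

The barriers at B3LYP-D3(BJ)/def2-TZVP are 12.7 kcal/mol for the phenyl member and 13.8 kcal/mol for the methylthio member; between the two lies a gap of 1.1 kcal/mol, the phenyl member being the lower.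

Set against B3LYP-D3(BJ)/def2-SVP, B3LYP-D3(BJ)/def2-TZVP moves the phenyl member's barrier by -1.4 kcal/mol and the methylthio member's by -1.5 kcal/mol; the gap between the two, counted as the methylthio member's barrier less the phenyl member's, changes from +1.2 kcal/mol to +1.1 kcal/mol, by 0.1 kcal/mol.

Among 329 counted pairs that 247 reactions of the class form, a single barrier moves by a median of 1.6 kcal/mol, the gap of a pair by a median of 0.2 kcal/mol, signs left aside; eight of ten gaps stay within 0.3 kcal/mol; of the 129 pairs whose gap is called at B3LYP-D3(BJ)/def2-SVP, the order at B3LYP-D3(BJ)/def2-TZVP is the same in 111, the reverse in none and too close to call in 18; this pair is among those counted.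

Should a further pair of this class come up, the gap at B3LYP-D3(BJ)/def2-TZVP is usually found within 0.3 kcal/mol of the gap at B3LYP-D3(BJ)/def2-SVP; the barriers themselves move at least twice as far: 1.6 kcal/mol in the median against 0.2 kcal/mol; what is counted is what the change of level does to a pair's gap, not the error of either level.

With 0.1 kcal/mol, the move of this pair's gap lies within the allowance of 0.3 kcal/mol; the phenyl member has the lower barrier at B3LYP-D3(BJ)/def2-SVP and at B3LYP-D3(BJ)/def2-TZVP alike: the order holds.

How often such an estimate holds was counted on some computed cases of the class; for further cases it may hold less often.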